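I read the drawing before anything else: `C[CH:3]=O.N[CH:9]=O>>C[C:3](=O)[C:9](N)=O.[H][H]`. C3 carries a methyl group, a doubly bonded oxygen and H3. C9 carries an amino group, a doubly bonded oxygen and H9. Each reacting carbon therefore holds one hydrogen, and each of these hydrogens has to go. C3-H3 breaks. C9-H9 breaks. C3-C9 forms, so the two carbons end up joined, each keeping its oxygen. H3-H9 forms, so the two hydrogens leave as one molecule. I commit to that: two molecules in, two molecules out, with no other atom changing partners.

At the saddle point the reacting atoms form a ring of four atoms: C3, C9, H9 and H3. The calculation located that saddle point, and the minima on both sides, at B3LYP-D3(BJ)/def2-SVP. Every other level I use is a single point on those geometries. That fixes what I can ask. What does going to each other level do to the barrier? How high is the barrier at each level? And what is the reaction energy at each level? Unless something else is named, an energy here is an electronic energy at B3LYP-D3(BJ)/def2-SVP in the gas phase, and a barrier is counted from the separated molecules.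

I take the shifts before the barriers. I start with the level that keeps the basis set of the geometry's own level. Going from B3LYP-D3(BJ)/def2-SVP to B3LYP/def2-SVP//B3LYP-D3(BJ)/def2-SVP, in electronic energy in the gas phase, raises the barrier, counted from the separated molecules, by 4.3 kcal/mol. Now I turn to the two levels with the other basis set, one functional after another. Going from B3LYP-D3(BJ)/def2-SVP to M06-2X/def2-TZVP//B3LYP-D3(BJ)/def2-SVP, in electronic energy in the gas phase, raises the barrier, counted from the separated molecules, by 4.8 kcal/mol. One level remains. Going from B3LYP-D3(BJ)/def2-SVP to ωB97M-V/def2-TZVP//B3LYP-D3(BJ)/def2-SVP, in electronic energy in the gas phase, raises the barrier, counted from the separated molecules, by 5.0 kcal/mol.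

So much for the shifts. Now the barriers themselves, in the same order, with the geometry's own level at the head. The calculation has a 69.5 kcal/mol barrier in electronic energy above the separated molecules at B3LYP-D3(BJ)/def2-SVP in the gas phase. I write that down and move on. Next stands a 73.8 kcal/mol barrier in electronic energy above the separated molecules at B3LYP/def2-SVP//B3LYP-D3(BJ)/def2-SVP in the gas phase. Then comes a 74.3 kcal/mol barrier in electronic energy above the separated molecules at M06-2X/def2-TZVP//B3LYP-D3(BJ)/def2-SVP in the gas phase. The last of the four is a 74.5 kcal/mol barrier in electronic energy above the separated molecules at ωB97M-V/def2-TZVP//B3LYP-D3(BJ)/def2-SVP in the gas phase.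

That leaves the third question. The step has two sides, and I set the separate molecules of one against those of the other. Again I begin with the geometry's own level. I note a reaction energy of 0.9 kcal/mol in electronic energy between the separate, relaxed molecules of the two sides at B3LYP-D3(BJ)/def2-SVP in the gas phase. The level that keeps its basis set comes next. Here I have a reaction energy of 3.5 kcal/mol in electronic energy between the separate, relaxed molecules of the two sides at B3LYP/def2-SVP//B3LYP-D3(BJ)/def2-SVP in the gas phase. Then I take the two levels with the other basis set. One has a reaction energy of 2.3 kcal/mol in electronic energy between the separate, relaxed molecules of the two sides at M06-2X/def2-TZVP//B3LYP-D3(BJ)/def2-SVP in the gas phase. The other has a reaction energy of 2.8 kcal/mol in electronic energy between the separate, relaxed molecules of the two sides at ωB97M-V/def2-TZVP//B3LYP-D3(BJ)/def2-SVP in the gas phase.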